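What has to be known before anything can be said about this reaction? The starting structures, to begin with, and they are the same for both paths: `O=C1CC[N+:1](=[CH2:2])[N-:7]1` and `CC(=O)N(C)C[C:8]#[CH:3]`. The cyclic molecule holds N1 and N7 side by side in its ring. N1 carries the formal plus charge and a double bond to the methylene carbon C2, and N7 carries the formal minus charge. The open-chain molecule has a triple bond between C8, which bears the side chain, and the terminal carbon C3.

C2 and N7 each need a new partner, and the triple bond offers two ends. That is the whole fork. On one path, `O=C1CC[N+:1](=[CH2:2])[N-:7]1.CC(=O)N(C)C[C:8]#[CH:3]>>CC(=O)N(C)C[C:8]1=[CH:3][N:7]2C(=O)CC[N:1]2[CH2:2]1`, C2-C8 forms and N7-C3 forms. On the other, `O=C1CC[N+:1](=[CH2:2])[N-:7]1.CC(=O)N(C)C[C:8]#[CH:3]>>CC(=O)N(C)C[C:8]1=[CH:3][CH2:2][N:1]2CCC(=O)[N:7]21`, C2-C3 forms and N7-C8 forms. In both, C2-N1 drops to a single bond and C3-C8 drops to a double bond. Each product holds two fused five-membered rings. The names of the paths record where the substituted carbon C8 ends up: bonded to carbon C2 in the one product, bonded to nitrogen N7 in the other.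

Three questions are open. How far have the new bonds come at each transition state? How high is each barrier? And in what do the two saddle points differ?

Geometry comes first, and with it a word on the quantities used. The bond orders are of Wiberg's kind, in the IAO basis and the charges are IAO charges, at B3LYP-D3(BJ)/def2-SVP. One optimised saddle point shows C2-C8 at 2.20 Å and N7-C3 at 2.23 Å at the transition state of the substituted carbon at carbon path. The other shows C2-C3 at 2.14 Å and N7-C8 at 2.39 Å at the transition state of the substituted carbon at nitrogen path. Which of the two new bonds has come further on that second path? C2-C3 is further along than N7-C8 at the transition state of the substituted carbon at nitrogen path. And where do the saddle points stand on their paths as a whole? The transition state is early in both paths.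

Now the heights. Throughout, the level is ωB97M-V/def2-TZVP//B3LYP-D3(BJ)/def2-SVP in the gas phase, the energies are given in electronic energy and a barrier is counted from the separated molecules, unless something else is named. The calculation finds that the barrier in electronic energy above the separated molecules at ωB97M-V/def2-TZVP//B3LYP-D3(BJ)/def2-SVP in the gas phase on the substituted carbon at nitrogen path, 6.1 kcal/mol, and that on the substituted carbon at carbon path, 6.9 kcal/mol, are about the same. How wide is the gap between them? The barrier in electronic energy above the separated molecules at ωB97M-V/def2-TZVP//B3LYP-D3(BJ)/def2-SVP in the gas phase of the substituted carbon at carbon path and that of the substituted carbon at nitrogen path lie 0.8 kcal/mol apart, which counts as about the same. Can a verdict be drawn from this? The substituted carbon at nitrogen path and the substituted carbon at carbon path lie too close to name a winner.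

What, then, can be said about the two saddle points side by side? The atoms of the cyclic molecule come up for inspection, and there the two paths are about the same in the charge on C2 and the charge on N7, all at the transition state. That leaves the two carbons of the former triple bond, where each path has its own values. One saddle point has C8 with a charge of -0.10 e at the transition state of the substituted carbon at carbon path and C3 with a charge of -0.18 e. The other has C3 with a charge of -0.27 e at the transition state of the substituted carbon at nitrogen path and C8 with a charge of 0.00 e.

What about the two products, once both rings stand? Here the reaction energy in electronic energy between the separate, relaxed molecules of the two sides at ωB97M-V/def2-TZVP//B3LYP-D3(BJ)/def2-SVP in the gas phase on the substituted carbon at carbon path, -61.6 kcal/mol, is higher than that on the substituted carbon at nitrogen path, -63.0 kcal/mol.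

A sceptic also asks for a second set of barriers from the same structures. The calculation has one: the barrier in electronic energy above the separated molecules at B3LYP-D3(BJ)/def2-SVP in the gas phase on the substituted carbon at nitrogen path, 0.6 kcal/mol, is lower than that on the substituted carbon at carbon path, 2.4 kcal/mol.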